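What sits on the atoms that react? The drawing answers that before anything else: `CCC[C:5]([CH:1]=[CH2:6])=[CH2:7].O=[N+]([O-])[CH:9]=[CH2:8]>>CCC[C:5]1=[CH:1][CH2:6][CH2:8][C@@H:9]([N+](=O)[O-])[CH2:7]1`. A propyl group hangs on C5, an inner carbon of the chain C6, C1, C5, C7. A nitro group sits on C9, and C8 at the other end of that double bond carries only hydrogens. C6-C8 and C7-C9 are the new bonds, and a ring of six atoms closes in the same step, with C1-C5 rising to a double bond and C1-C6, C5-C7 and C8-C9 dropping to single bonds. The step drawn here, read from left to right, is a Diels-Alder reaction.

What could be said before any calculation? The forecaster reasoned that the nitro group would activate its alkene and bring the barrier below that of a partner lacking the group. The forecaster reasoned that exchanging two pi bonds for two sigma bonds should pay off strongly in electronic energy, and that the nitro group should not change this much.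

A sceptic asks first what must be fixed before any height can be named. Unless something else is named, an energy here is an electronic energy at ωB97M-V/def2-TZVP on geometries from B3LYP-D3(BJ)/def2-SVP in the gas phase and a barrier is counted from the separated molecules. On those terms the calculation arrives at a 15.1 kcal/mol barrier above the separated molecules, in electronic energy at ωB97M-V/def2-TZVP//B3LYP-D3(BJ)/def2-SVP in the gas phase. The blind forecast of 14.0 kcal/mol for the barrier in electronic energy above the separated molecules at ωB97M-V/def2-TZVP//B3LYP-D3(BJ)/def2-SVP in the gas phase was 1.1 kcal/mol too low, which counts as a hit.

Is bare electronic energy enough, though? Zero-point energy is the vibrational energy that a molecule retains even in its lowest state. With that term included, the saddle point stands at a 16.9 kcal/mol barrier above the separated molecules, in electronic energy with zero-point energy at ωB97M-V/def2-TZVP//B3LYP-D3(BJ)/def2-SVP in the gas phase. Enthalpy is the next kind to ask about, and it brings a 16.1 kcal/mol barrier above the separated molecules, in enthalpy at ωB97M-V/def2-TZVP//B3LYP-D3(BJ)/def2-SVP in the gas phase. What does free energy say? The harmonic treatment yields a 29.8 kcal/mol barrier above the separated molecules, in free energy (harmonic, 1 atm) at ωB97M-V/def2-TZVP//B3LYP-D3(BJ)/def2-SVP in the gas phase. Does the handling of low modes matter? The calculation now has a 30.5 kcal/mol barrier above the separated molecules, in free energy (low modes after Grimme, 1 atm) at ωB97M-V/def2-TZVP//B3LYP-D3(BJ)/def2-SVP in the gas phase. The standard state remains open, and with it comes a 28.6 kcal/mol barrier above the separated molecules, in free energy (low modes after Grimme, 1 M) at ωB97M-V/def2-TZVP//B3LYP-D3(BJ)/def2-SVP in the gas phase.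

Are separated molecules the right place to start counting, however? The two partners can first form a complex, and from that minimum the climb comes to a 17.9 kcal/mol barrier above the complex of the two partners, in electronic energy at ωB97M-V/def2-TZVP//B3LYP-D3(BJ)/def2-SVP in the gas phase. The same zero in free energy with low modes after Grimme gives a 20.7 kcal/mol barrier above the complex of the two partners, in free energy (low modes after Grimme, 1 atm) at ωB97M-V/def2-TZVP//B3LYP-D3(BJ)/def2-SVP in the gas phase. How far apart do the two zeros lie? Counted from the complex of the two partners the barrier in electronic energy at B3LYP-D3(BJ)/def2-SVP in the gas phase is 4.3 kcal/mol higher than counted from the separated molecules. Keep basis-set superposition in mind: with a double-zeta basis, partners that sit close use each other's basis functions, so the complex and the saddle point both come out a few kcal/mol too low relative to the separated molecules.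

Where does the step lead? The path ends with a reaction energy of -45.1 kcal/mol between the minima at the two ends of the path, in electronic energy at ωB97M-V/def2-TZVP//B3LYP-D3(BJ)/def2-SVP in the gas phase. The geometry method gives a reaction energy of -43.1 kcal/mol between the minima at the two ends of the path, in electronic energy at B3LYP-D3(BJ)/def2-SVP in the gas phase. The free molecules show a reaction energy of -52.5 kcal/mol between the separate, relaxed molecules of the two sides, in electronic energy at ωB97M-V/def2-TZVP//B3LYP-D3(BJ)/def2-SVP in the gas phase. The blind forecast of -40.0 kcal/mol for the reaction energy in electronic energy between the separate, relaxed molecules of the two sides at ωB97M-V/def2-TZVP//B3LYP-D3(BJ)/def2-SVP in the gas phase was 12.5 kcal/mol too high. The path computed for this step runs through the exo saddle point, though the endo one is lower in energy.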